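Which bonds change in `C[C:2](=[O:7])[C@H:8](C1CCC1)[SiH3:5]>>C/[C:2]([O:7][SiH3:5])=[CH:8]/C1CCC1`, and what stands on each side of the arrow?

Si5-O7 has to be made, and Si5-C8 has to be broken. The step drawn here, read from left to right, is a 1,3-shift of a silyl group from carbon to oxygen. On the left stands a ketone: C2 carries a methyl group, a double bond to O7 and a single bond to C8. C8 is a stereocentre as drawn, and its other three partners are one hydrogen, the silyl group on Si5 and a cyclobutyl ring of four carbons. On the right stands a silyl enol ether. Si5, with its three hydrogens, is bonded to O7, and O7 is bonded to C2. C2-O7 drops to a single bond. C8-C2 rises to a double bond. The stereocentre at C8 is gone, and the new double bond is drawn with a defined geometry, the methyl group on C2 trans to the cyclobutyl ring on C8.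

Each reaction energy is taken between the reactant and the product, each at its lowest located minimum; electronic energies in the gas phase are used throughout; both levels are run on one set of geometries, from B3LYP-D3(BJ)/def2-SVP. The reaction energy of this step is -7.5 kcal/mol at B3LYP/def2-SVP, -5.6 kcal/mol at B3LYP-D3(BJ)/def2-SVP; the shift is +1.9 kcal/mol. For this class (203 counted steps), the shift has its median at +1.4 kcal/mol; +0.2 kcal/mol to +2.8 kcal/mol holds eight of ten; among those counted, this step lies inside that span. As to a further step of the class, the reaction energy at B3LYP-D3(BJ)/def2-SVP is estimated as the one at B3LYP/def2-SVP plus 1.4 kcal/mol, give or take 1.4 kcal/mol, as far as that span reaches from the median; the margin tells how well the one level can stand in for the other in this class, not how accurate either is. On this step: -7.5 kcal/mol plus 1.4 kcal/mol gives -6.1 kcal/mol; at B3LYP-D3(BJ)/def2-SVP the calculation gives -5.6 kcal/mol, 0.5 kcal/mol away, inside the margin.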